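In `CC(C)(C)[CH2:6]/[C:7](Cl)=[CH:8]\[CH:2]=[CH:11]/[CH:3]=[CH2:4]>>CC(C)(C)/[CH:6]=[C:7](Cl)/[CH:8]=[CH:2]\[CH:11]=[CH:3]/[CH3:4]`, C6 carries a tert-butyl group and H6, and its neighbour C7 carries a chlorine atom. From C7 the chain runs through C8, C2, C11 and C3 to the methylene end C4, with double bonds between C7 and C8, between C2 and C11 and between C3 and C4. As drawn, from left to right, this step is a [1,7]-sigmatropic hydrogen shift. H6-C6 breaks and H6-C4 forms in the same step, so C4 ends as a methyl group. C6-C7, C8-C2 and C11-C3 each rise to a double bond, while C7-C8, C2-C11 and C3-C4 each drop to a single bond.

From these structures one would expect H6 to bridge C6 and C4 in a cyclic transition state. The forecaster pictured the chain twisting into a helical shape that brings the two ends close. It expected a lower barrier than across a shorter chain because a longer chain would twist more easily. The forecaster thought the tert-butyl group and the chlorine would weaken the breaking bond. The forecaster expected the more highly substituted internal double bonds of the product to stabilise it. It reasoned that the cis arrangements along the chain would push back against that gain, but it still expected the step to release energy.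

Barriers are counted from the reactant at its lowest located minimum; unless something else is named they are given in electronic energy, in the gas phase, at ωB97M-V/def2-TZVP//B3LYP-D3(BJ)/def2-SVP. For this saddle point the calculation gives a barrier in electronic energy above the reactant at its lowest located minimum at ωB97M-V/def2-TZVP//B3LYP-D3(BJ)/def2-SVP in the gas phase that comes to 30.2 kcal/mol. For the climb, the blind forecast of 23.0 kcal/mol for the barrier in electronic energy above the reactant at its lowest located minimum at ωB97M-V/def2-TZVP//B3LYP-D3(BJ)/def2-SVP in the gas phase came out 7.2 kcal/mol too low. The minimum at the reactant end of the path is a starting point of its own, and from it the calculation has a barrier in electronic energy above the minimum at the reactant end of the path at ωB97M-V/def2-TZVP//B3LYP-D3(BJ)/def2-SVP in the gas phase that comes to 23.9 kcal/mol.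

The next question is how high the same saddle point stands at other levels of theory. Keeping the structures of the saddle point and of the minima on both sides as B3LYP-D3(BJ)/def2-SVP gave them, the barrier in electronic energy above the reactant at its lowest located minimum in the gas phase is 23.7 kcal/mol at B3LYP-D3(BJ)/def2-SVP, 28.0 kcal/mol at B3LYP/6-31G(d), 26.3 kcal/mol at B3LYP-D3(BJ)/def2-TZVP, 27.8 kcal/mol at ωB97X-D/6-311+G(d,p) and 30.2 kcal/mol at ωB97M-V/def2-TZVP. Each shift is read against the level that produced the geometries. Going from B3LYP-D3(BJ)/def2-SVP to B3LYP/6-31G(d)//B3LYP-D3(BJ)/def2-SVP, in electronic energy in the gas phase, raises the barrier, counted from the reactant at its lowest located minimum, by 4.3 kcal/mol. Going from B3LYP-D3(BJ)/def2-SVP to B3LYP-D3(BJ)/def2-TZVP//B3LYP-D3(BJ)/def2-SVP, in electronic energy in the gas phase, raises the barrier, counted from the reactant at its lowest located minimum, by 2.6 kcal/mol. Likewise, going from B3LYP-D3(BJ)/def2-SVP to ωB97X-D/6-311+G(d,p)//B3LYP-D3(BJ)/def2-SVP, in electronic energy in the gas phase, raises the barrier, counted from the reactant at its lowest located minimum, by 4.1 kcal/mol.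

The medium comes last, with two continuum models for each of two solvents. Going from the gas phase to a conductor-like polarizable continuum model of acetonitrile at B3LYP-D3(BJ)/def2-SVP, in electronic energy, moves the barrier, counted from the reactant at its lowest located minimum, by 0.9 kcal/mol, which counts as about the same, and going from the gas phase to the SMD (solvation model based on density) continuum model of acetonitrile at B3LYP-D3(BJ)/def2-SVP, in electronic energy, moves the barrier, counted from the reactant at its lowest located minimum, by 0.8 kcal/mol, which counts as about the same. For the second solvent, going from the gas phase to a conductor-like polarizable continuum model of toluene at B3LYP-D3(BJ)/def2-SVP, in electronic energy, moves the barrier, counted from the reactant at its lowest located minimum, by 0.5 kcal/mol, which counts as about the same, and going from the gas phase to the SMD (solvation model based on density) continuum model of toluene at B3LYP-D3(BJ)/def2-SVP, in electronic energy, moves the barrier, counted from the reactant at its lowest located minimum, by 0.3 kcal/mol, which counts as about the same.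

What remains is where the step leads. On the energy of the step overall, the blind forecast of -4.0 kcal/mol for the reaction energy in electronic energy between the separate, relaxed molecules of the two sides at ωB97M-V/def2-TZVP//B3LYP-D3(BJ)/def2-SVP in the gas phase came out 7.5 kcal/mol too low. The step has a reaction energy in electronic energy between the separate, relaxed molecules of the two sides at ωB97M-V/def2-TZVP//B3LYP-D3(BJ)/def2-SVP in the gas phase that comes to 3.5 kcal/mol. The path has a reaction energy in electronic energy between the minima at the two ends of the path at ωB97M-V/def2-TZVP//B3LYP-D3(BJ)/def2-SVP in the gas phase that comes to -1.3 kcal/mol. The calculation also gives a reaction energy in electronic energy between the minima at the two ends of the path at B3LYP-D3(BJ)/def2-SVP in the gas phase that comes to -1.8 kcal/mol.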